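Two reactions to keep side by side:

`F[C:3]([CH:8]=[CH2:7])=[CH2:4].FC(F)[CH:6]=[O:1]>>FC(F)[C@H:6]1[CH2:7][CH:8]=[C:3](F)[CH2:4][O:1]1`

`F[C:3]([CH:8]=[CH2:7])=[CH2:4].N#Cc1cccc([CH:6]=[O:1])c1>>N#Cc1cccc([C@H:6]2[CH2:7][CH:8]=[C:3](F)[CH2:4][O:1]2)c1`

One class holds both reactions shown: taken from left to right as drawn, either one is a hetero-Diels-Alder reaction of a diene with a heterodienophile.

Same in both members: the left-hand side holds the diene `[CH2:7]=[CH:8][C:3](=[CH2:4])F`, a chain of four carbons C4, C3, C8 and C7, with double bonds C3-C4 and C7-C8 and a fluorine on C3. Its partner is an aldehyde with the carbonyl C6-O1: `[O:1]=[CH:6]C(F)F` in the difluoromethyl member, `N#Cc1cccc([CH:6]=[O:1])c1` in the 3-cyanophenyl member. The right-hand side is a single molecule in each case, `F[C:3]1=[CH:8][CH2:7][C@H:6](C(F)F)[O:1][CH2:4]1` for the difluoromethyl member and `N#Cc1cccc([C@H:6]2[CH2:7][CH:8]=[C:3](F)[CH2:4][O:1]2)c1` for the 3-cyanophenyl member, built on a six-membered ring of O1, C6, C7, C8, C3 and C4.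

Two bonds form, the same in both members: C7-C6 and C4-O1. Every connection of the left-hand side is still there on the right. C7-C8 drops to a single bond. C3-C4 drops to a single bond. C6-O1 drops to a single bond. C8-C3 rises to a double bond.

The one group that changes stands on C6: difluoromethyl in one member, 3-cyanophenyl in the other. C6 is itself an atom whose bonds change, and the group is attached directly to it on both sides. On the left C6 is the carbonyl carbon; on the right it is the ring carbon between O1 and C7. In the 3-cyanophenyl member a carbon of the benzene ring is the attached atom, and the cyano group stands further off, meta to that carbon.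

Lower means further towards the negative; at 1.0 kcal/mol or less apart, two reaction energies are too close to call; reactants and products keep the structures optimised at B3LYP-D3(BJ)/def2-SVP, at whichever level their energy is computed; either member's reaction energy is a difference between the separate, relaxed molecules of the two sides: right-hand side less left-hand side; neither the kind of energy nor the medium changes: each number is an electronic reaction energy in the gas phase.

The difluoromethyl member has a reaction energy of -32.3 kcal/mol at B3LYP-D3(BJ)/def2-SVP, the 3-cyanophenyl member one of -22.2 kcal/mol; the difluoromethyl member's reaction energy is the lower of the two, by 10.1 kcal/mol.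

The difluoromethyl member's reaction energy at ωB97M-V/def2-TZVP amounts to -32.2 kcal/mol, the 3-cyanophenyl member's to -24.0 kcal/mol: the difluoromethyl member is lower in reaction energy by 8.2 kcal/mol.

The difference, the 3-cyanophenyl member's reaction energy less the difluoromethyl member's, is itself a reaction energy: that of a formal exchange, the 3-cyanophenyl member's reaction run forwards and the difluoromethyl member's run backwards.

As the level changes, the difluoromethyl member's reaction energy shifts by +0.1 kcal/mol, the 3-cyanophenyl member's by -1.8 kcal/mol: the difference goes from +10.1 kcal/mol to +8.2 kcal/mol, a change of 1.9 kcal/mol.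

In this class, where 1,499 pairs of 1,358 reactions are counted, a pair's difference changes by a median of 0.5 kcal/mol, against 1.3 kcal/mol for a reaction energy alone, both as sizes; in eight pairs out of ten the change is 1.3 kcal/mol or less; ranking is possible at B3LYP-D3(BJ)/def2-SVP for 1,075 pairs: at ωB97M-V/def2-TZVP the ranking comes out the same in 960, opposite in 2, too close to call in 113; this pair is one of the pairs counted for the class.

Looking ahead to the next pair of this class, no correction is applied: the difference at B3LYP-D3(BJ)/def2-SVP is taken over at ωB97M-V/def2-TZVP, and eight times out of ten that misses by 1.3 kcal/mol or less; in 960 of the 1,075 ranked pairs the lower member stays the same; for a single reaction energy the median shift is 1.3 kcal/mol: at least twice a difference's 0.5 kcal/mol; agreement between the two settings is counted; the accuracy of either level is a separate matter.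

For this pair the rule is off by 1.9 kcal/mol, a miss outside the 1.3 kcal/mol that covers eight pairs in ten; the ranking is the same both times: the difluoromethyl member lies lower at B3LYP-D3(BJ)/def2-SVP and at ωB97M-V/def2-TZVP.

How often such an estimate holds was counted on some computed cases of the class; for further cases it may hold less often.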